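Start with the drawing, since that is what a synthetic chemist trusts: `C=C[N:6]=[N+:7]=[N-:2].CN(C)C(=O)[CH:9]=[C:5](C)C>>C=C[N:6]1[N:7]=[N:2][C@@H:9](C(=O)N(C)C)[C:5]1(C)C`. On the left, N6 is the azide nitrogen that carries the vinyl group, N7 stands in the middle of the chain, and N2 is its open end. On the alkene, C5 carries two methyl groups, while C9 carries one hydrogen and the dimethylamide group. On the right, N6 is joined to C5 and N2 is joined to C9, so a five-membered ring closes, made of N6, N7, N2, C9 and C5. Two bonds form, N6-C5 and N2-C9. In the same step, C5-C9 drops to a single bond, and N6-N7 drops to a single bond. The vinyl group stays on N6, the dimethylamide group stays on C9, and both methyl groups stay on C5.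

The step drawn here, read from left to right, is a 1,3-dipolar cycloaddition of an azide to an alkene.

How high is the climb to the saddle point? From which point should one count it? How far does the figure move with the method, and with the solvent around the molecules?

Anyone planning a reaction asks for one figure, and one figure needs a convention. Here, energies are given in electronic energy at ωB97M-V/def2-TZVP//B3LYP-D3(BJ)/def2-SVP in the gas phase and a barrier is counted from the separated molecules, unless something else is named. For this saddle point the calculation gives a 19.0 kcal/mol barrier in electronic energy above the separated molecules at ωB97M-V/def2-TZVP//B3LYP-D3(BJ)/def2-SVP in the gas phase.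

The two partners can also settle into a complex, a minimum at the reactant end of the path. The same saddle point, counted from there, stands at a 25.6 kcal/mol barrier in electronic energy above the complex of the two partners at ωB97M-V/def2-TZVP//B3LYP-D3(BJ)/def2-SVP in the gas phase.

How far apart do the two starting points lie with the method that built the geometries? Counted from the complex of the two partners the barrier in electronic energy at B3LYP-D3(BJ)/def2-SVP in the gas phase is 9.4 kcal/mol higher than counted from the separated molecules. The depth of the complex is no sharp number here: in a double-zeta basis close partners borrow each other's basis functions, and that lowers both the complex and the transition state by a few kcal/mol against the separated molecules.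

Next comes the method itself. What happens to the figure when the structures stay put and only the energy calculation changes?

With the saddle point and the minima on both sides kept as optimised at B3LYP-D3(BJ)/def2-SVP, the barrier in electronic energy above the separated molecules in the gas phase comes to 12.3 kcal/mol at B3LYP-D3(BJ)/def2-SVP, 11.9 kcal/mol at B3LYP-D3(BJ)/6-31G(d), 17.9 kcal/mol at M06-2X/6-311+G(d,p), 21.5 kcal/mol at ωB97X-D/def2-TZVP and 19.0 kcal/mol at ωB97M-V/def2-TZVP. Start with the swap that keeps the same functional: from B3LYP-D3(BJ)/def2-SVP to B3LYP-D3(BJ)/6-31G(d)//B3LYP-D3(BJ)/def2-SVP the barrier, counted from the separated molecules, moves by 0.4 kcal/mol: the two values count as about the same; both barriers are in electronic energy in the gas phase. Moving to another functional, from B3LYP-D3(BJ)/def2-SVP to M06-2X/6-311+G(d,p)//B3LYP-D3(BJ)/def2-SVP the barrier, counted from the separated molecules, rises by 5.6 kcal/mol; both barriers are in electronic energy in the gas phase. On the same footing, from B3LYP-D3(BJ)/def2-SVP to ωB97X-D/def2-TZVP//B3LYP-D3(BJ)/def2-SVP the barrier, counted from the separated molecules, rises by 9.2 kcal/mol; both barriers are in electronic energy in the gas phase.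

Solvent comes last, with two models for each of two solvents. Going from the gas phase to a conductor-like polarizable continuum model of acetonitrile at B3LYP-D3(BJ)/def2-SVP, in electronic energy, raises the barrier, counted from the separated molecules, by 1.6 kcal/mol. Going from the gas phase to the SMD (solvation model based on density) continuum model of acetonitrile at B3LYP-D3(BJ)/def2-SVP, in electronic energy, moves the barrier, counted from the separated molecules, by 0.3 kcal/mol: the two values count as about the same. Turning to the second solvent, going from the gas phase to a conductor-like polarizable continuum model of toluene at B3LYP-D3(BJ)/def2-SVP, in electronic energy, moves the barrier, counted from the separated molecules, by 0.9 kcal/mol: the two values count as about the same. Going from the gas phase to the SMD (solvation model based on density) continuum model of toluene at B3LYP-D3(BJ)/def2-SVP, in electronic energy, moves the barrier, counted from the separated molecules, by 0.1 kcal/mol: the two values count as about the same.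

Where does the step lead? It ends at the five-membered ring drawn on the right.

The step has a reaction energy that comes to -14.6 kcal/mol in electronic energy between the minima at the two ends of the path at B3LYP-D3(BJ)/def2-SVP in the gas phase. The ring closure gives a reaction energy that comes to -20.6 kcal/mol in electronic energy between the minima at the two ends of the path at ωB97M-V/def2-TZVP//B3LYP-D3(BJ)/def2-SVP in the gas phase.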